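In the reactant of `C/[N:8]=[C:6](\C1CCC1)[C:3](C)=[N+:7]=[N-:1]>>C[n:8]1[c:6](C2CCC2)[c:3](C)[n:7][n:1]1`, a methyl group sits on the imine nitrogen N8 and a cyclobutyl ring on the imine carbon C6, and C6 is bonded directly to the diazo carbon C3, which carries a second methyl group. The step drawn here, read from left to right, is a ring closure of an alpha-diazoimine to a 1,2,3-triazole. In the reactant, N8 is double-bonded to C6, and the diazo unit runs from C3 through N7 to the terminal nitrogen N1, with a formal positive charge on N7 and a formal negative charge on N1. The atoms N8, C6, C3, N7 and N1 make up an unbranched sequence with N8 and N1 at its two ends. The new bond is N8-N1, and it closes a five-membered ring of three nitrogen atoms and two carbon atoms, in which N1 stands between N7 and N8. The step breaks no bond. In one Kekulé form of the ring, N8-C6 and C3-N7 drop to single bonds and C6-C3 rises to a double bond. The product carries no formal charges, and its atoms N7 and N1 bear no substituent. Reaction energies are differences between the reactant and the product, each at its lowest located minimum; electronic energies in the gas phase are used throughout; the geometries come from B3LYP-D3(BJ)/def2-SVP and stay the same at both levels. For this step the calculation gives a reaction energy of -30.7 kcal/mol at M06-2X/def2-TZVP and of -33.2 kcal/mol at ωB97M-V/def2-TZVP: a shift of -2.5 kcal/mol. For this class (92 counted steps), the same change of level shifts the reaction energy by -2.4 kcal/mol in the median, by -2.9 kcal/mol to -1.8 kcal/mol in eight of ten; among those counted, this step lies inside that span. For a further step in this class, take 2.4 kcal/mol off its reaction energy at M06-2X/def2-TZVP to estimate the one at ωB97M-V/def2-TZVP, allowing 0.6 kcal/mol (how far the span above reaches from its median); it is the shift's spread that the margin measures: how near either level comes to the true value is another matter. Worked on this step, -30.7 kcal/mol less 2.4 kcal/mol makes -33.1 kcal/mol; the value computed at ωB97M-V/def2-TZVP is -33.2 kcal/mol; 0.1 kcal/mol apart, inside the margin.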